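Which bonds have to be made in `C1CC1[N+:6](=[CH2:1])[O-:4].c1coc([C:7]#[CH:8])n1>>c1coc([C:7]2=[CH:8][CH2:1][N:6](C3CC3)[O:4]2)n1`? Two: C1-C8 forms between the methylene carbon on nitrogen and the terminal alkyne carbon, and O4-C7 forms between the oxygen and the alkyne carbon that carries the heterocycle. Nothing is drawn as cut outright, but a careful reader still has to ask what gives way. C1-N6 drops to a single bond, and C8-C7, drawn triple on the left, stands double on the right. N6 keeps its cyclopropyl group and stays bonded to O4, and the formal charges on N6 and O4 are gone from the product. The new ring holds O4, N6, C1, C8 and C7, five atoms as drawn. As drawn, from left to right, this step is a 1,3-dipolar cycloaddition of a nitrone to an alkyne.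

What has to be known before any number is trusted? Where it came from. The saddle point and the minima on both sides were optimised at B3LYP-D3(BJ)/def2-SVP, and at the saddle point the reacting atoms form a ring of five atoms. Every other level here is a single point on those same geometries. How high is the barrier of this step? How far does that number differ from level to level? Does the reaction energy differ as well? The setting, unless another is named: electronic energy, B3LYP-D3(BJ)/def2-SVP, the gas phase, with a barrier measured from the separated molecules.

What does a change of functional do, with the basis set kept? Set against B3LYP-D3(BJ)/def2-SVP, ωB97X-D/def2-SVP//B3LYP-D3(BJ)/def2-SVP raises the barrier, counted from the separated molecules, by 3.0 kcal/mol; both barriers are in electronic energy in the gas phase. And a change of both functional and basis set? Set against B3LYP-D3(BJ)/def2-SVP, ωB97X-D/def2-TZVP//B3LYP-D3(BJ)/def2-SVP raises the barrier, counted from the separated molecules, by 7.4 kcal/mol; both barriers are in electronic energy in the gas phase.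

A shift gives a difference; the height itself is still open. What are the barriers, taken in the same order of levels? With the saddle point and the minima on both sides kept as optimised at B3LYP-D3(BJ)/def2-SVP, the barrier in electronic energy above the separated molecules in the gas phase comes to 4.5 kcal/mol at B3LYP-D3(BJ)/def2-SVP, 7.5 kcal/mol at ωB97X-D/def2-SVP and 11.9 kcal/mol at ωB97X-D/def2-TZVP.

The two ends of the step remain: how far apart in energy do the separated reactants and the product lie? The calculation finds a reaction energy of -51.8 kcal/mol at B3LYP-D3(BJ)/def2-SVP in the gas phase, in electronic energy, between the separate, relaxed molecules of the two sides. Next comes a reaction energy of -57.6 kcal/mol at ωB97X-D/def2-SVP//B3LYP-D3(BJ)/def2-SVP in the gas phase, in electronic energy, between the separate, relaxed molecules of the two sides. The remaining entry is a reaction energy of -51.6 kcal/mol at ωB97X-D/def2-TZVP//B3LYP-D3(BJ)/def2-SVP in the gas phase, in electronic energy, between the separate, relaxed molecules of the two sides.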